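Sulfone pair, notes for later. Both reactants, `CC(C)C[C@@:5]1(C)[CH:6]=[CH:8][CH2:1][S:9]1(=O)=O` and `C[C@:5]1(c2ccccc2)[CH:6]=[CH:8][CH2:1][S:9]1(=O)=O`, are five-membered rings with a sulfonyl group and one double bond. S9 is bonded to C1 and C5, the two ring carbons that flank it. C1 is a methylene. C5 is quaternary and carries a methyl group plus the group that varies: isobutyl in one member, phenyl in the other. C6 and C8, the alkene carbons, complete the ring, with C6 next to C5 and C8 next to C1. The one change sits directly on an atom that loses a bond. C5-S9 and C1-S9 break, sulfur dioxide leaves, and an open diene remains. C5-C6 and C8-C1 each rise to a double bond, and C6-C8 drops to a single bond.

From the structures one would expect C5 to move from a tetrahedral centre toward a planar diene end. The forecaster reasoned that a phenyl group on C5 could conjugate with the p orbital developing there and so stabilise the transition state relative to the reactant. It reasoned that the isobutyl group would offer no such conjugation. The forecaster expected the phenyl member to have the lower barrier and guessed a size for the gap.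

Energies are given in electronic energy at ωB97M-V/def2-TZVP//B3LYP-D3(BJ)/def2-SVP in the gas phase, unless something else is named, and a barrier is counted from the reactant at its lowest located minimum. On the ordering of the two members, the blind forecast that the phenyl member would have the lower barrier holds: the barrier in electronic energy above the reactant at its lowest located minimum at ωB97M-V/def2-TZVP//B3LYP-D3(BJ)/def2-SVP in the gas phase for the isobutyl member, 36.0 kcal/mol, is higher than that for the phenyl member, 32.1 kcal/mol. The blind forecast of 2.5 kcal/mol for the gap by which the phenyl member would lie below the other, both barriers taken in electronic energy above the reactant at its lowest located minimum at ωB97M-V/def2-TZVP//B3LYP-D3(BJ)/def2-SVP in the gas phase, came out 1.4 kcal/mol too small, which counts as a hit. Read from one member to the other, the barrier in electronic energy above the reactant at its lowest located minimum at ωB97M-V/def2-TZVP//B3LYP-D3(BJ)/def2-SVP in the gas phase of the phenyl member lies 3.9 kcal/mol below that of the isobutyl member.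

Now the two transition states, one bond at a time. For what comes here, by bond order is meant the Wiberg bond order in the IAO basis, by charge the IAO charge, at B3LYP-D3(BJ)/def2-SVP. The varied group sits on C5. The bond to ask about is C5-S9. The two members are about the same in the share of its change in bond order that C5-S9 has made, the charge on C1 and the charge on S9, all at the transition state. The other bond to S9 is C1-S9, on the methylene side. The share of its change in bond order that C1-S9 has made at the transition state of the isobutyl member, 45%, is smaller than that at the transition state of the phenyl member, 51%. Setting the two bonds to S9 side by side, at the transition state of the isobutyl member, C1-S9 is less advanced than C5-S9. Back on C5, the atom that bears the group, the charge on C5 at the transition state of the isobutyl member, 0.04 e, is more positive than that at the transition state of the phenyl member, 0.01 e. Along the path, the transition state is central in both members. At the product side, with each diene and sulfur dioxide apart, the reaction energy in electronic energy between the separate, relaxed molecules of the two sides at ωB97M-V/def2-TZVP//B3LYP-D3(BJ)/def2-SVP in the gas phase for the isobutyl member, 15.9 kcal/mol, is higher than that for the phenyl member, 14.4 kcal/mol. To close, a second pair of barriers: the barrier in electronic energy above the reactant at its lowest located minimum at B3LYP-D3(BJ)/def2-SVP in the gas phase for the isobutyl member, 22.5 kcal/mol, is higher than that for the phenyl member, 17.6 kcal/mol.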